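`[H]/N=[C:3]1\[C-:7](C)[C@@H:5](C)[NH2+:9]1`

The bonds to be made and broken lie between the labelled atoms N9, C5, C7 and C3 of `[H]/N=[C:3]1\[C-:7](C)[C@@H:5](C)[NH2+:9]1>>[H]/N=[C:3](\[C:7](C)=[CH:5]/C)[NH2:9]`. A class here gathers steps in which the same bonds change; in this step a carbon-nitrogen bond breaks and a carbon-carbon single bond becomes a double bond; its fellow members are steps that start from one molecule, from a public data set, recomputed here. Of a structure only the changing bonds, and which of them have an atom in common, decide on membership; 10 non-hydrogen atoms is the largest member's size. The reactant `[H]/N=[C:3]1/[NH2+:9][C@H:5](C)[C-:7]1C` is built on a four-membered ring of C3, C7, C5 and N9. C3 is the ring carbon that carries the exocyclic imine group, a doubly bonded nitrogen with its one hydrogen, and it is joined in the ring to C7 and to N9. C7 bears a methyl group and the formal negative charge of the drawing. C5 bears a methyl group and one hydrogen and is the stereocentre of the ring. N9 bears two hydrogens and the formal positive charge, and the molecule as a whole is neutral. The bond N9-C5 breaks, and that opens the ring. C7-C5 rises to a double bond. The product `[H]/N=[C:3]([NH2:9])\[C:7](C)=[CH:5]/C` is an open chain that carries neither formal charge. What is new in it is the double bond between C7 and C5, with a methyl group on each of these two carbons and one hydrogen on C5, and N9 is now an amino group on C3. The two barriers told here count from the minimum at the reactant end of the path; in this class one molecule passes through the saddle point; all at B3LYP-D3(BJ)/def2-SVP in the gas phase, the geometries and harmonic frequencies too. At absolute zero the vibrations still hold energy, the zero-point energy; its change up to the saddle point corrects the electronic barrier. With zero-point energy the barrier of this step reads 12.8 kcal/mol, in electronic energy 14.0 kcal/mol: they differ by the correction, -1.2 kcal/mol. Counted over 74 of the class's steps, the correction has a median of -1.1 kcal/mol; the middle four fifths reach from -1.4 kcal/mol to -0.7 kcal/mol; the step told here lies inside that range. For a further step of the class: its electronic barrier less 1.1 kcal/mol, margin 0.4 kcal/mol: enough in at least four of five counted steps. The rule's answer for this step is 12.9 kcal/mol, the calculated barrier 12.8 kcal/mol; they part by 0.1 kcal/mol: inside the margin.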